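`CC(C)/[CH:5]=[S+:1]/[O-:3].CNC(=O)[CH:4]=[CH2:2]`

Five reacting atoms, S1, O3, C4, C2 and C5, form the ring at the saddle point of the reaction `CC(C)/[CH:5]=[S+:1]/[O-:3].CNC(=O)[CH:4]=[CH2:2]>>CNC(=O)[C@@H:4]1[O:3][S:1][C@H:5](C(C)C)[CH2:2]1`. As drawn, from left to right, this step is a 1,3-dipolar cycloaddition of a sulfine (a thiocarbonyl oxide) to an alkene. In the sulfine `CC(C)/[CH:5]=[S+:1]/[O-:3]`, C5 carries a hydrogen and an isopropyl group and is double-bonded to S1, which bears the formal positive charge, while O3, singly bonded to S1, bears the formal negative charge. In the alkene `[CH2:2]=[CH:4]C(=O)NC`, C4 carries the methylamide group and C2 is the methylene end. Reading the two sides against each other, C5-C2 forms and O3-C4 forms. C5-S1 drops to a single bond, and C2-C4 drops to a single bond. The product `CNC(=O)[C@H:4]1[CH2:2][C@@H:5](C(C)C)[S:1][O:3]1` carries no formal charge on S1 or O3. The saddle point is endo, with the amide carbonyl group s-cis to the reacting C2-C4 double bond.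

This saddle point and the minima on both sides were optimised at B3LYP-D3(BJ)/def2-SVP in gas phase, and every other level in this discussion is a single point on those geometries. What remains open is a matter of numbers. How high is the saddle point above the separated molecules at each level? How far apart do the levels place it? What is the energy between the two sides of the reaction? The level is B3LYP-D3(BJ)/def2-SVP in the gas phase and the energies are given in electronic energy, unless something else is named; a barrier is counted from the separated molecules.

The shifts come first, each counted from the geometry's own level. In electronic energy in the gas phase, the change from B3LYP-D3(BJ)/def2-SVP to B3LYP/def2-SVP//B3LYP-D3(BJ)/def2-SVP raises the barrier, counted from the separated molecules, by 9.8 kcal/mol. Taking the two remaining single points in turn, in electronic energy in the gas phase, the change from B3LYP-D3(BJ)/def2-SVP to M06-2X/def2-TZVP//B3LYP-D3(BJ)/def2-SVP raises the barrier, counted from the separated molecules, by 11.6 kcal/mol. For the last of the three single points, in electronic energy in the gas phase, the change from B3LYP-D3(BJ)/def2-SVP to ωB97M-V/def2-TZVP//B3LYP-D3(BJ)/def2-SVP raises the barrier, counted from the separated molecules, by 11.9 kcal/mol.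

The barriers themselves stand in the same order of levels. The step starts from a barrier of 2.5 kcal/mol in electronic energy above the separated molecules at B3LYP-D3(BJ)/def2-SVP in the gas phase. The first single point gives a barrier of 12.3 kcal/mol in electronic energy above the separated molecules at B3LYP/def2-SVP//B3LYP-D3(BJ)/def2-SVP in the gas phase. The second brings a barrier of 14.2 kcal/mol in electronic energy above the separated molecules at M06-2X/def2-TZVP//B3LYP-D3(BJ)/def2-SVP in the gas phase. The third brings a barrier of 14.4 kcal/mol in electronic energy above the separated molecules at ωB97M-V/def2-TZVP//B3LYP-D3(BJ)/def2-SVP in the gas phase.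

Now the reaction energies, in the same order. The series opens with a reaction energy in electronic energy between the separate, relaxed molecules of the two sides at B3LYP-D3(BJ)/def2-SVP in the gas phase that comes to -48.9 kcal/mol. Then comes a reaction energy in electronic energy between the separate, relaxed molecules of the two sides at B3LYP/def2-SVP//B3LYP-D3(BJ)/def2-SVP in the gas phase that comes to -38.4 kcal/mol. Next stands a reaction energy in electronic energy between the separate, relaxed molecules of the two sides at M06-2X/def2-TZVP//B3LYP-D3(BJ)/def2-SVP in the gas phase that comes to -39.4 kcal/mol. The series closes with a reaction energy in electronic energy between the separate, relaxed molecules of the two sides at ωB97M-V/def2-TZVP//B3LYP-D3(BJ)/def2-SVP in the gas phase that comes to -38.4 kcal/mol.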